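Student: How high is the barrier when `CN(C)CC=O` rearranges to `CO[C@@H]1CN1C`, and what does the transition state look like?

Tutor: Let me begin with what somebody thought who saw only the drawn structures. The forecaster reasoned that a methyl group would have to wander from nitrogen to oxygen while the nitrogen closes onto the carbonyl carbon. To the forecaster nothing in the molecule seemed activated enough to make such a transfer easy. It reasoned that a tertiary amine should let go of its methyl group reluctantly, and that a carbonyl oxygen should be a weak nucleophile toward a saturated carbon. The forecaster argued that the product would give up a strong double bond for single bonds and would carry a small ring as well. The step was expected to cost energy overall, and the forecaster inferred that the transition state should look like the product. A methyl group in transit was expected to sit at roughly equal distances from the two heteroatoms, and the forecaster thought that the breaking bond to nitrogen should be stretched somewhat beyond that. The new bond from nitrogen to the carbonyl carbon was expected to be advanced yet still clearly stretched, since the forecaster pictured that the carbon would have to accept the nitrogen for the oxygen to become basic enough to take the methyl group. A methyl shift joined to a ring closure should then be costly, the forecaster concluded.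

Now let us read the structures ourselves, with labels: `C[N:1](C[CH:7]=[O:8])[CH3:2]>>C[N:1]1C[C@H:7]1[O:8][CH3:2]`. N1 carries the methyl carbon C2 and, through a methylene group, is linked to the aldehyde carbon C7, which is doubly bonded to O8. In the product N1-C7 is a new bond, so a three-membered ring of N1, the methylene carbon and C7 closes. C2-O8 forms as well, and N1-C2 breaks. C7-O8 drops to a single bond. The atoms that take part are N1, C2, O8 and C7, and at the transition state they form a ring of four atoms.

What about the geometry there? We can start with the ring-closing bond. The optimised saddle point has N1-C7 measuring 1.47 Å at the transition state, and it ends as N1-C7 measuring 1.43 Å at the product end of the path. On that distance, the blind forecast of 1.90 Å for N1-C7 at the transition state was 0.43 Å too long. Next comes the bond that lets the methyl group go. It starts as N1-C2 measuring 1.45 Å at the reactant end of the path, and the saddle point shows N1-C2 measuring 2.10 Å at the transition state. The forecast of 2.10 Å for N1-C2 was exactly right, which counts as a hit. On the other side of the travelling methyl group the calculation finds C2-O8 measuring 2.11 Å.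

Lengths are one way of asking how far each bond has come; bond orders are another. A word on terms: by bond order is meant the Wiberg bond order in the IAO basis, by charge the IAO charge, at B3LYP-D3(BJ)/def2-SVP. For the ring closure, N1-C7 has made 88% of its change in bond order at the transition state. For the departing methyl group, N1-C2 has made 56% of its change in bond order, and for its arrival at oxygen, C2-O8 has made 44% of its change in bond order. As for the sequence, along the path C2-O8 lags behind N1-C7, and along the path N1-C2 lags behind N1-C7. The carbonyl bond answers with a C7-O8 bond order of 1.19 at the transition state. The oxygen goes from O8 with a charge of -0.37 e at the reactant end of the path to O8 with a charge of -0.57 e at the transition state. Over the whole set, the three forming and breaking bonds have made 63% of their change in bond order on average. Regarding the place of the saddle point on the path, the blind forecast that the transition state would be late holds: this is a late transition state.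

That leaves the energies, and a convention is needed for them: what follows is electronic energy at ωB97M-V/def2-TZVP on geometries from B3LYP-D3(BJ)/def2-SVP in the gas phase wherever nothing else is named, with each barrier counted from the minimum at the reactant end of the path. Between the two ends the computed path has a 19.5 kcal/mol reaction energy in electronic energy between the minima at the two ends of the path at ωB97M-V/def2-TZVP//B3LYP-D3(BJ)/def2-SVP in the gas phase. The climb to the saddle point comes out as a barrier of 91.4 kcal/mol in electronic energy above the minimum at the reactant end of the path at ωB97M-V/def2-TZVP//B3LYP-D3(BJ)/def2-SVP in the gas phase. For this last item, the blind forecast of 60.0 kcal/mol for the barrier in electronic energy above the minimum at the reactant end of the path at ωB97M-V/def2-TZVP//B3LYP-D3(BJ)/def2-SVP in the gas phase was 31.4 kcal/mol too low.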